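`[N-:8]=[N+:1]=[O:3].COC(OC)/[CH:6]=[CH:5]/C`

The ring to watch is made of the five reacting atoms at the saddle point, O3, N1, N8, C6 and C5, in `[N-:8]=[N+:1]=[O:3].COC(OC)/[CH:6]=[CH:5]/C>>COC(OC)[C@@H:6]1[N:8]=[N:1][O:3][C@H:5]1C`. The step drawn here, read from left to right, is a 1,3-dipolar cycloaddition of nitrous oxide to an alkene. The molecule `[N-:8]=[N+:1]=[O:3]` brings its two end atoms, N8 and O3, with N1 between them. The alkene `C/[CH:5]=[CH:6]/C(OC)OC` brings C6, which carries the carbon with the two methoxy groups, and C5, which carries the methyl group. O3-C5 and N8-C6 are the two new bonds. O3-N1 drops to a single bond, and C5-C6 drops to a single bond.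

The saddle point and the minima on both sides were optimised at B3LYP-D3(BJ)/def2-SVP, and every other level here is a single point on those geometries. What does the step cost at the geometry's own level? What do the other levels give on the same structures, and how far does each one sit from that first number?

For the energies: the level is B3LYP-D3(BJ)/def2-SVP in the gas phase, the energies are given in electronic energy and a barrier is counted from the separated molecules, unless something else is named. The step has a barrier of 22.0 kcal/mol above the separated molecules, in electronic energy at B3LYP-D3(BJ)/def2-SVP in the gas phase. With the dispersion term left out and the basis set kept, the calculation has a barrier of 27.9 kcal/mol above the separated molecules, in electronic energy at B3LYP/def2-SVP//B3LYP-D3(BJ)/def2-SVP in the gas phase. Keeping the dispersion term and changing the basis set gives a barrier of 19.9 kcal/mol above the separated molecules, in electronic energy at B3LYP-D3(BJ)/6-31G(d)//B3LYP-D3(BJ)/def2-SVP in the gas phase. That second basis set with the term left out gives a barrier of 25.8 kcal/mol above the separated molecules, in electronic energy at B3LYP/6-31G(d)//B3LYP-D3(BJ)/def2-SVP in the gas phase. Then come two levels with other functionals and a basis set of their own. The first of them has a barrier of 26.5 kcal/mol above the separated molecules, in electronic energy at M06-2X/6-311+G(d,p)//B3LYP-D3(BJ)/def2-SVP in the gas phase. The second has a barrier of 27.3 kcal/mol above the separated molecules, in electronic energy at ωB97M-V/def2-TZVP//B3LYP-D3(BJ)/def2-SVP in the gas phase.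

And the two ends of the path? The geometry's own level has a reaction energy of -10.6 kcal/mol between the separate, relaxed molecules of the two sides, in electronic energy at B3LYP-D3(BJ)/def2-SVP in the gas phase. In the same order of levels come a reaction energy of -5.7 kcal/mol between the separate, relaxed molecules of the two sides, in electronic energy at B3LYP/def2-SVP//B3LYP-D3(BJ)/def2-SVP in the gas phase, a reaction energy of -14.5 kcal/mol between the separate, relaxed molecules of the two sides, in electronic energy at B3LYP-D3(BJ)/6-31G(d)//B3LYP-D3(BJ)/def2-SVP in the gas phase and a reaction energy of -9.6 kcal/mol between the separate, relaxed molecules of the two sides, in electronic energy at B3LYP/6-31G(d)//B3LYP-D3(BJ)/def2-SVP in the gas phase. The remaining two levels give a reaction energy of -15.6 kcal/mol between the separate, relaxed molecules of the two sides, in electronic energy at M06-2X/6-311+G(d,p)//B3LYP-D3(BJ)/def2-SVP in the gas phase and a reaction energy of -14.4 kcal/mol between the separate, relaxed molecules of the two sides, in electronic energy at ωB97M-V/def2-TZVP//B3LYP-D3(BJ)/def2-SVP in the gas phase.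

Now each barrier against the geometry's own level, in the same order. At B3LYP-D3(BJ)/def2-SVP, in electronic energy, the D3(BJ) dispersion term lowers the barrier, counted from the separated molecules, by 5.9 kcal/mol. For the second basis set with the term kept, going from B3LYP-D3(BJ)/def2-SVP to B3LYP-D3(BJ)/6-31G(d)//B3LYP-D3(BJ)/def2-SVP, in electronic energy in the gas phase, lowers the barrier, counted from the separated molecules, by 2.1 kcal/mol. With the term left out there, going from B3LYP-D3(BJ)/def2-SVP to B3LYP/6-31G(d)//B3LYP-D3(BJ)/def2-SVP, in electronic energy in the gas phase, raises the barrier, counted from the separated molecules, by 3.8 kcal/mol. Next, going from B3LYP-D3(BJ)/def2-SVP to M06-2X/6-311+G(d,p)//B3LYP-D3(BJ)/def2-SVP, in electronic energy in the gas phase, raises the barrier, counted from the separated molecules, by 4.5 kcal/mol. And to finish, going from B3LYP-D3(BJ)/def2-SVP to ωB97M-V/def2-TZVP//B3LYP-D3(BJ)/def2-SVP, in electronic energy in the gas phase, raises the barrier, counted from the separated molecules, by 5.3 kcal/mol.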